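Which bonds change in `C[C@H](C(F)(F)F)[CH:1]=[O+:7][BH3-:3]>>C[C@H](C(F)(F)F)[CH2:1][O:7][BH2:3]`, and what stands at the reacting atoms? The step drawn here, read from left to right, is a hydride shift from boron to carbon in the Lewis adduct of a borane and a carbonyl compound. In the reactant `[BH3-:3][O+:7]=[CH:1][C@H](C)C(F)(F)F`, C1 bears one hydrogen and is joined to a stereocentre that carries a methyl group, a trifluoromethyl group and a hydrogen. C1 is double-bonded to O7, which has a formal positive charge. O7 is bonded to B3, which has a formal negative charge and bears three hydrogens, H3 among them. The B3-H3 bond breaks, and H3 passes to C1, where the H3-C1 bond forms. The C1-O7 bond drops to a single bond. The product `[BH2:3][O:7][CH2:1][C@H](C)C(F)(F)F` has no formal charges: C1 bears two hydrogens, and B3 bears two hydrogens beside its bond to O7. One level serves throughout, B3LYP-D3(BJ)/def2-SVP, and the energies are electronic; every structure stays as optimised in the gas phase; a solvent model changes the energy alone; as its zero a barrier has the reactant at its lowest located minimum. From the gas phase to a conductor-like polarizable continuum model of acetonitrile this step's barrier goes from 14.9 kcal/mol to 18.8 kcal/mol: a change of +3.9 kcal/mol. Taking the 257 counted steps of the class together, the median shift of the barrier is +2.8 kcal/mol; eight of ten lie between +2.0 kcal/mol and +3.4 kcal/mol; this step, itself counted, lies above that span. Where a further step of this class comes in, its barrier in the gas phase plus 2.8 kcal/mol stands for the one in the conductor-like model of acetonitrile; the margin that goes with the estimate is 0.8 kcal/mol (so far does the span reach from its median); what the margin covers is the shift's spread among the counted steps, not a model's error. On the present step 14.9 kcal/mol plus 2.8 kcal/mol comes out at 17.7 kcal/mol, while the conductor-like model of acetonitrile gives 18.8 kcal/mol, so that 1.1 kcal/mol lies between the two, outside the margin; without the 2.8 kcal/mol of the rule the gap is 3.9 kcal/mol.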